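A: Which bonds form and break in this step? `[Pd+:4]<-1<-2([c:5]3cc4c(c(sc(n4)C#N)=O)cc3)(<-[CH2:6]=[CH:3]1C#N)<-[P:2](C)(C)CC[P:1]2(C)C>>[Pd+:4]<-1<-2<-3(<-[P:1](C)(C)CC[P:2]3(C)C)[C@@H:3](C#N)[CH2:6][c:5]32[cH]1c1c(cc3)c(sc(C#N)n1)=O`

B: As drawn, C5-C6 forms, Pd4-C6 breaks, C3-C6 drops to a single bond, Pd4-C3 goes from dative to single and Pd4-C5 loosens.

A: What kind of step is that?

B: The step is an insertion of an alkene into a bond between cationic palladium and an aryl carbon.

A: And the source?

B: The source of both energies and geometries is OrbMol v2, a neural network potential.

A: What does the metal hold?

B: In the starting complex Pd4 carries bis(dimethylphosphino)ethane. P1, P2 and Pd4 sit in a five-membered ring. Pd4 also holds C5 of a benzene ring, which is fused to a six-membered ring containing sulfur and nitrogen and bearing a carbonyl group and a cyano group. The alkene C3-C6 sits on Pd4 as well, with a second cyano group on C3.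

A: What is the total charge?

B: The whole is a cation with one charge, computed without a counterion.

A: The drawing leaves some questions open. How are the groups arranged around Pd4?

B: At the start C5 stands across Pd4 from P2, at the end C3 from P1; rearranged forms were left out.

A: How does the alkene lie at the start?

B: The alkene starts in the plane of the other ligands, so no turn from an upright form is in the barrier.

A: And where does the moved ring finish?

B: The ring that moved stays on Pd4 at the end, side-on through C5 and its neighbour.

A: How does the new bond develop across the three points?

B: C5-C6 is 2.04 Å in the transition structure, against 2.66 Å in the first minimum and 1.51 Å in the second minimum. C3-C6 runs from 1.36 Å through 1.43 Å at the saddle point to 1.53 Å.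

A: What about the bonds to the metal?

B: Pd4-C5 passes from 2.07 Å in the first minimum to 2.14 Å at the saddle. In the first minimum Pd4-C6 is 2.35 Å, at the saddle point 2.29 Å, in the second minimum 2.81 Å. Pd4-C3 moves from 2.13 Å at the saddle to 2.11 Å in the second minimum.

A: And the phosphorus atoms?

B: Pd4-P2 passes from 2.37 Å through 2.29 Å in the transition state to 2.24 Å. Pd4-P1 is 2.27 Å in the first minimum, 2.30 Å at the transition state and 2.36 Å in the second minimum.

A: What about the angle at Pd4?

B: In the first minimum the angle C5-Pd4-C3 is 108°, at the saddle point 92°.

A: What lies behind the energies?

B: OrbMol v2 aims to copy ωB97M-V/def2-TZVPD, and a small network trained at this level on similar steps corrected its electronic energies.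

A: How are they counted?

B: The scale is gas-phase electronic energy, from the first minimum. The step has a 7.8 kcal/mol barrier. The barrier comes from one starting conformer.

A: Where does the step finish?

B: Counted from the start, the final form is 24.7 kcal/mol lower. The second minimum then faces a barrier that comes to 32.5 kcal/mol for the way back.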